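`CC(=O)c1ccc([C:9](=O)[O:8]/[CH:5]=[CH:1]\[C:6](C)=[O:4])cc1>>CC(=O)c1ccc([C:9](=O)[O:4]/[C:6](C)=[CH:1]\[CH:5]=[O:8])cc1`

`CCC[C:9](=O)[O:8]/[CH:5]=[CH:1]\[C:6](C)=[O:4]>>CCC[C:9](=O)[O:4]/[C:6](C)=[CH:1]\[CH:5]=[O:8]`

Taken from left to right as drawn, the one reaction is a 1,5-shift of an acyl group between the two oxygens of an enol ester of a 1,3-dicarbonyl compound and so is the other.

Both reactions share the same five-atom chain, O8, C5, C1, C6 and O4, with a methyl group on C6, and both share the carbonyl carbon C9 with its doubly bonded oxygen. On the left-hand side of each reaction, C9 is bonded to O8, O8 to C5, C5 doubly to C1 and C1 to C6, and O4 is the carbonyl oxygen of a methyl ketone. On the right-hand side, C9 is bonded to O4, O4 to C6, C6 doubly to C1 and C1 to C5, and O8 is the carbonyl oxygen of an aldehyde. In both members, O4-C9 forms and O8-C9 breaks. C6-C1 rises to a double bond, and C5-O8 rises to a double bond. O4-C6 drops to a single bond, and C1-C5 drops to a single bond. The one group that is changed is the substituent on C9: the 4-acetylphenyl member carries a 4-acetylphenyl group there, and the propyl member carries a propyl group. On both sides of each reaction this group is bonded directly to C9, an atom whose bonds change. In the 4-acetylphenyl member, the acetyl group stands further off, on the ring carbon opposite the one bonded to C9.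

For both members the reaction energy is taken between the reactant and the product, each at its lowest located minimum, right-hand side less left-hand side; reaction energies are ranked with their signs, the more negative being the lower, and not ranked at 1.0 kcal/mol or less apart; at neither level is a structure relaxed again: reactants and products stand as optimised at B3LYP-D3(BJ)/def2-SVP; only the level changes; the reaction energies stay electronic and in the gas phase.

The 4-acetylphenyl member has a reaction energy of 3.5 kcal/mol at B3LYP-D3(BJ)/def2-SVP, the propyl member one of 1.6 kcal/mol, so that the propyl member lies 1.9 kcal/mol lower.

The reaction energies at B3LYP-D3(BJ)/def2-TZVP are 4.8 kcal/mol (the 4-acetylphenyl member) and 2.9 kcal/mol (the propyl member); the propyl member's reaction energy is the lower of the two, by 1.9 kcal/mol.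

The difference, the propyl member's reaction energy less the 4-acetylphenyl member's, is what a formal exchange would cost or give: the propyl member's reaction forwards together with the 4-acetylphenyl member's backwards.

On going from B3LYP-D3(BJ)/def2-SVP to B3LYP-D3(BJ)/def2-TZVP the reaction energy of the 4-acetylphenyl member shifts by +1.3 kcal/mol, the one of the propyl member by +1.3 kcal/mol: the difference stays at -1.9 kcal/mol, the same to the tenth.

From 233 reactions of this class 309 pairs were formed and counted: this change of level shifts a reaction energy by 0.4 kcal/mol and the difference within a pair by 0.2 kcal/mol, median sizes; in eight pairs out of ten the difference changes by at most 1.0 kcal/mol; ranking is possible at B3LYP-D3(BJ)/def2-SVP for 83 pairs: at B3LYP-D3(BJ)/def2-TZVP the ranking comes out the same in 58, opposite in none, too close to call in 25; this pair was itself counted.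

Looking ahead to the next pair of this class, carry the difference at B3LYP-D3(BJ)/def2-SVP over unchanged; eight times out of ten the difference at B3LYP-D3(BJ)/def2-TZVP lies within 1.0 kcal/mol of that; of the 83 ranked pairs the ranking survives in 58; for a single reaction energy the median shift is 0.4 kcal/mol, two times the difference's 0.2 kcal/mol or more; the counts compare one setting with the other and give no verdict on either level.

In this pair the difference is the same to the tenth at both settings, within the rule's 1.0 kcal/mol; the ranking is the same both times: the propyl member lies lower at B3LYP-D3(BJ)/def2-SVP and at B3LYP-D3(BJ)/def2-TZVP.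

How often such an estimate holds was counted on some computed cases of the class; for further cases it may hold less often.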